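The bonds to make and break are read off `C/[CH:3]=[CH:6]/[CH2:7][O:2]/[CH:5]=[CH:9]\N1CCCC1>>C[C@@H:3]([CH:6]=[CH2:7])[C@@H:9](N1CCCC1)[CH:5]=[O:2]`: C9-C3 forms and O2-C7 breaks. One carbon-carbon bond is new, and one carbon-oxygen bond is lost.

Where do these two bonds stand in the reactant? Start at the methyl group and walk along the chain. C3 carries that methyl group and is double-bonded to C6; C6 is joined to the methylene carbon C7, C7 to O2 and O2 to C5; C5 is double-bonded to C9. C9 carries the nitrogen of a pyrrolidine, a saturated ring of five atoms. C3 and C9 are the two ends of this open chain of six atoms, and O2-C7 lies in its middle. As drawn, the methyl group and C7 are trans across one double bond, and O2 and the nitrogen are cis across the other.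

What becomes of the remaining bonds of the chain? O2 keeps C5 as its one neighbour, and C5-O2 rises to a double bond. C9-C5 drops to a single bond. At the other end of the chain, C6-C3 drops to a single bond and C7-C6 rises to a double bond. All of these changes belong to the same step.

What does the product look like? In `[CH2:7]=[CH:6][C@H:3](C)[C@H:9]([CH:5]=[O:2])N1CCCC1`, C5 is an aldehyde carbon attached to C9. C9 holds the pyrrolidine nitrogen, C5 and C3, while C3 holds the methyl group and C6. C6 and C7 make up a vinyl group with C7 as its methylene end. C3 and C9 are stereocentres, each drawn with one defined configuration, and the ring of five atoms passes through unchanged.

What shape do the reacting atoms take on the way? At the optimised saddle point they form a ring of six atoms in the shape of a boat.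

Each number in a solvent rests on single points at the gas-phase geometries, in electronic energy at B3LYP-D3(BJ)/def2-SVP, and is set against the gas phase; the barrier is counted from the minimum at the reactant end of the path; up to 0.5 kcal/mol counts as about the same. The calculation gives this step a barrier of 20.6 kcal/mol in the gas phase.

In the conductor-like model acetonitrile lowers the barrier by 2.6 kcal/mol and toluene lowers it by 1.3 kcal/mol. In SMD acetonitrile lowers the barrier by 1.7 kcal/mol and toluene lowers it by 0.6 kcal/mol. For acetonitrile SMD leaves the barrier 0.9 kcal/mol above the conductor-like model's, the larger of the two gaps between the models.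

Charges are IAO charges. The labelled atoms are the six of the open chain, C3, C6, C7, O2, C5 and C9, and the bonds that change at them are C9-C3, O2-C7, C5-O2, C7-C6, C9-C5 and C6-C3. Signs aside, the labelled atoms bear 0.29 e more charge at the transition state than at the reactant end of the path. Of every 100 steps computed alike whose labelled atoms bear over 0.10 e more charge, signs aside, at the transition state, acetonitrile in the conductor-like model lowers the barrier in 64, leaves it about the same in 20 and raises it in 16: this step is one of the 64 with the lower barrier; in SMD acetonitrile lowers this step's barrier. This step's gas-phase barrier is better taken from ωB97M-V/def2-TZVP, which on the same geometries gives 31.0 kcal/mol.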